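Which bonds have to be made and broken in `[BH3-:8][NH3+:3].C[C@@H](Br)[CH:9]=[O:5]>>[BH2:8][NH2:3].C[C@@H](Br)[CH2:9][OH:5]`?

The step drawn here, read from left to right, is a transfer of two hydrogens from an amine borane to a carbonyl group.

H3-O5 and H8-C9 are the two bonds to make, H3-N3 and B8-H8 the two to break. The amine borane `[BH3-:8][NH3+:3]` is drawn with a formal minus on B8 and a formal plus on N3, two atoms joined to each other; each carries three hydrogens, H8 among those on B8 and H3 among those on N3. The aldehyde `C[C@@H](Br)[CH:9]=[O:5]` has its reacting carbon C9 doubly bonded to O5 and carrying one hydrogen; its other neighbour is a stereocentre bearing bromine, a methyl group and a hydrogen. H3 passes from N3 to O5, and H8 passes from B8 to C9, where C9-O5 drops to a single bond. That leaves `BN`, drawn without formal charges, and the alcohol `C[C@@H](Br)[CH2:9][OH:5]`, with two hydrogens on C9 and a hydroxyl group at O5.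

A solvent model enters by single points alone, on the geometries optimised in the gas phase; barriers are told in electronic energy, at B3LYP-D3(BJ)/def2-SVP; each barrier stands above the separated molecules. The barrier of this step is 5.5 kcal/mol in a conductor-like polarizable continuum model of acetonitrile, 7.1 kcal/mol in the SMD (solvation model based on density) continuum model of acetonitrile: a change of +1.6 kcal/mol. Across the 292 steps counted in this class, the median shift of the barrier is +1.4 kcal/mol; eight of ten lie between +1.1 kcal/mol and +1.6 kcal/mol; this step belongs to those counted and lies at the upper edge of that span. Where a further step of this class comes in, to get the barrier in the SMD model of acetonitrile, add 1.4 kcal/mol to the one in the conductor-like model of acetonitrile, plus or minus 0.3 kcal/mol (so far does the span reach from its median); the margin takes up the spread of the shift: how near a continuum model comes to a real solvent is another matter. With this step's own numbers the rule reads 5.5 kcal/mol plus 1.4 kcal/mol, or 6.9 kcal/mol; the barrier computed in the SMD model of acetonitrile is 7.1 kcal/mol; the gap, 0.2 kcal/mol, lies inside the margin; had nothing been added, 1.6 kcal/mol would lie between the two.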